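I start from the drawing: `CCCC[C:5]#[CH:2].C[BH:7]C>>CCCC[C:5](=[CH2:2])[B:7](C)C`. On the left stand two partners. One is the alkyne, the other the borane. A butyl chain sits on C5. C2 is the terminal carbon of the triple bond, and it carries one hydrogen of its own. So the two alkyne carbons differ: one bears the chain, the other bears hydrogen. B7 carries two methyl groups and H7. I read the right side next. C5 now holds the butyl chain, C2 and B7. C2 now holds two hydrogens, its own and the former H7. B7 holds its two methyl groups and C5. The link between C5 and C2 is drawn double there.

Three bonds are at stake. C5-B7 forms. C2-H7 forms. B7-H7 breaks. The methyl groups on B7 and the butyl chain on C5 stay as they are.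

The step drawn here, read from left to right, is a hydroboration of an alkyne by a free monomeric borane, boron and hydrogen adding to one side over four centres.

Now I need a way to read energies and bonds along the path. Barriers are counted from the complex of the two partners; unless something else is named they are given in electronic energy, in the gas phase, at B3LYP-D3(BJ)/def2-SVP. By bond order is meant the Wiberg bond order in the IAO basis, by charge the IAO charge.

I commit to three bonds to watch: C5-B7, C2-H7 and B7-H7. In the calculation, at 2% of the stretch of the path in which the bonds change the electronic energy at B3LYP-D3(BJ)/def2-SVP in the gas phase is 2.3 kcal/mol above the complex of the two partners, with C5-B7 at 2.34 Å (bond order 0.18), C2-H7 at 2.37 Å (0.01), B7-H7 at 1.22 Å (0.94).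

Where does the transition state lie? The transition state comes at 44% of the stretch of the path in which the bonds change.

How high is that point for C5, C2, B7 and H7? The climb comes out as a 5.5 kcal/mol barrier in electronic energy above the complex of the two partners at B3LYP-D3(BJ)/def2-SVP in the gas phase. Beside it stands a 6.3 kcal/mol barrier in electronic energy above the complex of the two partners at ωB97M-V/def2-TZVP//B3LYP-D3(BJ)/def2-SVP in the gas phase.

And how far have C5-B7, C2-H7 and B7-H7 gone there? The three forming and breaking bonds have made 29% of their change in bond order at the transition state, on average: by that measure (under 40% early, over 60% late) it is early; where it lies on the way, in per cent of the stretch, is another measure.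

Which of the two new bonds, C5-B7 or C2-H7, has come further at the transition state? At the transition state, C5-B7 is further along than C2-H7.

And how does B7-H7 stand against C5-B7 there? At the transition state, B7-H7 is less advanced than C5-B7.

Do the bonds change together or one after the other? Along the path C5-B7 changes before C2-H7.

Now I go back to H7, with its bonds to B7 and to C2. The calculation has it that at 75% of the stretch of the path in which the bonds change the electronic energy at B3LYP-D3(BJ)/def2-SVP in the gas phase is 11.8 kcal/mol below the complex of the two partners, with C5-B7 at 1.56 Å (bond order 0.88), C2-H7 at 1.15 Å (0.76), B7-H7 at 1.68 Å (0.16). The point at 75% of that stretch is not the path's end: its energy stands 33.6 kcal/mol above the minimum at the product end of the path. The calculation gives a reaction energy in electronic energy between the minima at the two ends of the path at B3LYP-D3(BJ)/def2-SVP in the gas phase that comes to -45.4 kcal/mol.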